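Which bonds have to be made and broken in `CC(=O)[C:4]#[N+:1][O-:7].N#CC[N:2]=[CH2:3]>>CC(=O)[C:4]1=[N:1][O:7][CH2:3][N:2]1CC#N`?

As drawn, from left to right, this step is a 1,3-dipolar cycloaddition of a nitrile oxide to an imine.

Two bonds form: C4-N2 and O7-C3. The nitrile oxide `CC(=O)[C:4]#[N+:1][O-:7]` brings the three-atom chain of C4, N1 and O7. C4 is triple-bonded to N1 and carries an acetyl group. N1 bears a formal positive charge, and O7, bonded to N1 alone, bears a formal negative one. The imine `[CH2:3]=[N:2]CC#N` brings the two-atom unit of N2 and C3. C3 is a methylene end, double-bonded to N2, and N2 carries a cyanomethyl group. N2-C3 drops to a single bond. C4-N1 is drawn triple in the nitrile oxide and double in the product `CC(=O)[C:4]1=[N:1][O:7][CH2:3][N:2]1CC#N`. Neither formal charge remains on the drawing of that product, which is a five-membered ring of C4, N1, O7, C3 and N2. In it, C3 stands between O7 and N2, and C4 has N1, N2 and the acetyl carbon as its neighbours.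

A barrier is counted from the separated molecules; nothing was optimised in a solvent model: the gas-phase geometries are kept, and the energy in such a model is computed on them as they are; the level is B3LYP-D3(BJ)/def2-SVP throughout, and the kind of energy is electronic. This step has a barrier of 3.1 kcal/mol in the gas phase and one of 5.0 kcal/mol in a conductor-like polarizable continuum model of acetonitrile, and the shift is +1.9 kcal/mol. Looking at all 73 counted steps of this class, the shift of the barrier has +2.2 kcal/mol as its median and +0.6 kcal/mol to +3.2 kcal/mol as the span of eight in ten; this step belongs to those counted and lies within that span. Turning to a further step of this class, the barrier in the conductor-like model of acetonitrile is estimated as the one in the gas phase plus 2.2 kcal/mol, plus or minus 1.6 kcal/mol (so far does the span reach from its median); the margin speaks of the shift alone and leaves open whether the continuum model is right; at 1.6 kcal/mol the margin is over half of the median's 2.2 kcal/mol: the rule says which way the barrier shifts rather than how far. This step's barrier by the rule is 3.1 kcal/mol plus 2.2 kcal/mol, which is 5.3 kcal/mol; in the conductor-like model of acetonitrile the calculation finds 5.0 kcal/mol, so that 0.3 kcal/mol lies between the two, inside the margin; with nothing added the gap would be 1.9 kcal/mol.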